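On seeing `c1ccc2c(nc([C@H](CCC)[NH2+:4][C@:7](OC(C)(C)C)([O-:10])Oc3ccccc3)n2Cc2ccc(Cl)cc2)c1.c1ccc[nH:3][c:5]1=[O:8]>>CC(C)(C)O[C@@:7]([NH:4][C@H](c1n(Cc2ccc(Cl)cc2)c2ccccc2n1)CCC)([OH:10])Oc1ccccc1.c1c[c:5]([n:3]cc1)[OH:8]`, the forecaster pictured the pyridone as a shuttle with two functions. It reasoned that the ring would bridge an ammonium proton on N4 and a bare alkoxide at O10. The forecaster judged the separation of these charges in the gas phase to be very costly. It expected the alkoxide at O10 to be strongly basic and to draw H3 towards itself. It reasoned that the ammonium proton on N4 should be acidic and that O8 should become much more basic as the ring lost H3. At the transition state H3 was expected to sit largely on O10, with N3-H3 clearly stretched. H4 was expected to be roughly shared between N4 and O8. On the barrier, the forecaster reasoned that the step would neutralise charges and would need only slight motion of the heavy atoms. It expected some reorganisation of the adduct to add a little, so that both contacts could be reached. It also reasoned that zero-point loss in the two moving protons should bring the effective free-energy barrier down further.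

In kind, the step is a proton relay through 2-pyridone that turns a zwitterionic tetrahedral adduct into the neutral one. In the substrate C7 bears N4, O10, a phenoxy group and a tert-butoxy group, with a formal positive charge on N4 and a formal negative charge on O10. In the pyridone N3 bears H3, and O8 is a carbonyl oxygen on C5. The bonds O10-H3 and H4-O8 form, while N4-H4 and N3-H3 break. In the products N4 and O10 carry no formal charge, and the ring bears the former H4 on O8.

The origin of the geometries and energies is OrbMol v2, a neural network potential. Barriers count from the path's first minimum, as gas-phase free energy (Grimme's treatment of low modes, 1 atm and 298 K); at the reactant end the molecules lie together as a single complex. The step comes with a -2.1 kcal/mol reaction energy from the first minimum to the last, with the products together as one complex. The calculation assigns it a 1.7 kcal/mol barrier; the blind forecast of 3.0 kcal/mol for the barrier was 1.3 kcal/mol too high. The barrier is counted from a single conformer and arrangement of the partners, and a lower one is not ruled out.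

The transition state itself can now be described bond by bond. The bond orders are of Wiberg's kind, from GFN2-xTB. The two bonds to H3 appear as O10-H3 with a bond order of 0.50 at the transition state and N3-H3 with a bond order of 0.36. The two bonds to H4 appear as H4-O8 with a bond order of 0.28 and N4-H4 with a bond order of 0.60. H4 thus lies further towards N4 than the forecast of a roughly shared proton suggested. In the same structure, two carbon-oxygen bonds appear as C7-O10 with a bond order of 1.12 and O8-C5 with a bond order of 1.36.

The distances around H4 are N4-H4 measuring 1.05 Å at the start of the path and N4-H4 measuring 1.16 Å at the saddle. Opposite N4 stands H4-O8 measuring 1.37 Å at the saddle. The forecast of 1.30 Å for H4-O8 was 0.07 Å too short. The new bond to O8 appears as H4-O8 measuring 1.00 Å at the product end.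

Around H3, the optimised structures show O10-H3 at 1.15 Å in the transition structure and O10-H3 measuring 1.00 Å at the path's product end. Around N3, the computation gives an N3-H3 distance of 1.05 Å at the start of the path and N3-H3 measuring 1.35 Å in the transition structure. The guess of 1.50 Å for N3-H3 lay 0.15 Å too long. The potential mimics ωB97M-V with def2-TZVPD. A shift fitted to DFT on related steps lowered the energy of the saddle point by three tenths of a kcal/mol.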